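I start with the drawing: `[CH:4]#[N+:8][O-:3].COC(=O)[C:7]1=[CH:6]C(=O)C=CC1=O>>COC(=O)[C@:7]12C(=O)C=CC(=O)[C@H:6]1[CH:4]=[N:8][O:3]2`. C7 carries the ester group and stands next to a ring carbonyl. C6 carries one hydrogen and stands next to the other ring carbonyl. Both lie in a six-membered ring. On the small partner, C4 carries one hydrogen, N8 bears the positive charge and O3 bears the negative charge. I read off the changes. C4-C6 forms. O3-C7 forms. C6-C7 drops to a single bond, and C4-N8 drops from a triple to a double bond. Two bonds form in the same step, and in the transition state the reacting atoms form a ring of five atoms.

The step drawn here, read from left to right, is a 1,3-dipolar cycloaddition of a nitrile oxide to an alkene.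

I take the forecast before any number. The forecaster reasoned that the ester group and the ring carbonyls made the C6-C7 double bond electron poor. It reasoned that the carbon end of the dipole would attack C6 and that the oxygen end would close onto C7. The forecaster expected the quaternary centre at C7 to cost some energy at the transition state. It thought that the small dipole and the polarized alkene would keep that cost in check. The forecaster argued that two sigma bonds in place of two pi bonds would release energy. It expected the lost conjugation and the fused ring system to take back a share of that energy.

Now I fix my terms: unless something else is named, an energy here is an electronic energy at ωB97M-V/def2-TZVP on geometries from B3LYP-D3(BJ)/def2-SVP in the gas phase and a barrier is counted from the separated molecules. For this saddle point the calculation finds a 9.0 kcal/mol barrier at ωB97M-V/def2-TZVP//B3LYP-D3(BJ)/def2-SVP in the gas phase, in electronic energy, above the separated molecules. The blind forecast of 11.0 kcal/mol for the barrier in electronic energy above the separated molecules at ωB97M-V/def2-TZVP//B3LYP-D3(BJ)/def2-SVP in the gas phase lies 2.0 kcal/mol over the calculated value and counts as a hit.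

I move on one kind of energy at a time. Zero-point energy comes next, with a 10.3 kcal/mol barrier at ωB97M-V/def2-TZVP//B3LYP-D3(BJ)/def2-SVP in the gas phase, in electronic energy with zero-point energy, above the separated molecules. I turn to enthalpy and have a 9.3 kcal/mol barrier at ωB97M-V/def2-TZVP//B3LYP-D3(BJ)/def2-SVP in the gas phase, in enthalpy, above the separated molecules. Free energy is my next stop, and there I find a 21.7 kcal/mol barrier at ωB97M-V/def2-TZVP//B3LYP-D3(BJ)/def2-SVP in the gas phase, in free energy (harmonic, 1 atm), above the separated molecules. I change the treatment of the low modes and get a 22.0 kcal/mol barrier at ωB97M-V/def2-TZVP//B3LYP-D3(BJ)/def2-SVP in the gas phase, in free energy (low modes after Grimme, 1 atm), above the separated molecules.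

One choice remains. The standard state for a free energy of dissolved molecules places every species at unit molar concentration. That choice gives a 19.8 kcal/mol barrier at ωB97M-V/def2-TZVP//B3LYP-D3(BJ)/def2-SVP in the gas phase, in free energy (harmonic, 1 M), above the separated molecules. With the other treatment of the low modes I land on a 20.1 kcal/mol barrier at ωB97M-V/def2-TZVP//B3LYP-D3(BJ)/def2-SVP in the gas phase, in free energy (low modes after Grimme, 1 M), above the separated molecules.

Now the end of the step. The path closes with a reaction energy of -37.8 kcal/mol at ωB97M-V/def2-TZVP//B3LYP-D3(BJ)/def2-SVP in the gas phase, in electronic energy, between the minima at the two ends of the path. I also note a reaction energy of -27.9 kcal/mol at B3LYP-D3(BJ)/def2-SVP in the gas phase, in electronic energy, between the minima at the two ends of the path. I then take a reaction energy of -43.0 kcal/mol at ωB97M-V/def2-TZVP//B3LYP-D3(BJ)/def2-SVP in the gas phase, in electronic energy, between the separate, relaxed molecules of the two sides. The blind forecast of -36.0 kcal/mol for the reaction energy in electronic energy between the separate, relaxed molecules of the two sides at ωB97M-V/def2-TZVP//B3LYP-D3(BJ)/def2-SVP in the gas phase lies 7.0 kcal/mol over the calculated value.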